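`C/C(c1ccncc1)=[C:5]1\[CH2:2][C:3](=O)[O:4]1`

Notes to self, reading the drawing first. C5 is a ring carbon with three neighbours: the methylene carbon C2, the ring oxygen O4, and an exocyclic double bond to a carbon that bears a methyl group and a pyridine ring. C3 is the carbonyl carbon, joined to C2 on one side and to O4 on the other. The lactone ring has four members. The reaction as drawn: `C/C(c1ccncc1)=[C:5]1\[CH2:2][C:3](=O)[O:4]1>>CC(c1ccncc1)=[C:5]=[O:4].O=[C:3]=[CH2:2]`. C2-C5 breaks and C3-O4 breaks. C2-C3 rises to a double bond, and O4-C5 rises to a double bond.

As drawn, from left to right, this step is a [2+2] cycloreversion of a 4-alkylidene beta-lactone to two ketenes.

Now what one would expect from the structures alone. The forecaster reasoned that stretching C2-C5 first would build negative character on C2 next to the carbonyl carbon C3, while positive character on C5 would be supported by O4 and the exocyclic double bond. Stretching C3-O4 first should be a poorer arrangement, with negative charge on O4 and positive charge on an acyl carbon. C2-C5 should therefore lengthen early, and C3-O4 should follow once the first bond is largely gone. The path should then run in two stages. The forecaster reasoned that breaking the ring into two ketenes would be strongly uphill in electronic energy. That should make the transition state resemble the products and lie late, and it should put the barrier high.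

Conventions for these notes come next. Unless something else is named, an energy here is an electronic energy at B3LYP-D3(BJ)/def2-SVP in the gas phase, and a barrier is counted from the minimum at the reactant end of the path. By bond order is meant the Wiberg bond order in the IAO basis.

The bonds to watch on the path are C2-C5 and C3-O4, and at 1% of the stretch of the path in which the bonds change the electronic energy at B3LYP-D3(BJ)/def2-SVP in the gas phase is 19.1 kcal/mol above the minimum at the reactant end of the path, with C2-C5 at 1.51 Å (bond order 0.98), C3-O4 at 1.44 Å (0.90).

Do C2-C5 and C3-O4 change together or one after the other? The blind forecast that C2-C5 would change before C3-O4 along the path does not hold: along the path C3-O4 changes before C2-C5. C3-O4 reaches half of its change at 28% of the stretch of the path in which the bonds change, and C2-C5 reaches half of its change at 67% of that stretch. The blind forecast that the path would run in two stages does not hold: along the path the bonds change in one stage.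

Where does the transition state lie? The transition state lies at 53% of the stretch of the path in which the bonds change. C3-O4 is further along than C2-C5 at the transition state. The blind forecast that the transition state would be late does not hold: judged by how far the bond changes have come at the transition state, 57% on average (under 40% early, over 60% late), the transition state is central; the per cent of the stretch says where it lies on the way, which is another measure.

How high is the transition state? The calculation has a barrier in electronic energy above the minimum at the reactant end of the path at ωB97M-V/def2-TZVP//B3LYP-D3(BJ)/def2-SVP in the gas phase that comes to 48.8 kcal/mol. Along the path itself there is a barrier in electronic energy above the minimum at the reactant end of the path at B3LYP-D3(BJ)/def2-SVP in the gas phase that comes to 46.5 kcal/mol. The blind forecast of 38.0 kcal/mol for the barrier in electronic energy above the minimum at the reactant end of the path at B3LYP-D3(BJ)/def2-SVP in the gas phase came out 8.5 kcal/mol too low.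

Back to C2-C5 and C3-O4: at 99% of the stretch of the path in which the bonds change the electronic energy at B3LYP-D3(BJ)/def2-SVP in the gas phase is 35.3 kcal/mol above the minimum at the reactant end of the path, with C2-C5 at 2.50 Å (bond order 0.09), C3-O4 at 2.81 Å (0.02).

At 99% of that stretch the path is not yet at its end: the energy there lies 12.3 kcal/mol above the minimum at the product end of the path. The step has a 23.0 kcal/mol reaction energy in electronic energy between the minima at the two ends of the path at B3LYP-D3(BJ)/def2-SVP in the gas phase.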